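`CCC[C@@:1]1(C)[CH2:7][C:2](=O)[O:6]1`

The reactant is a four-membered lactone ring. Its carbon C1 carries a methyl group and a propyl group and is bonded to the ring oxygen O6, while the methylene carbon C7 links C1 to the carbonyl carbon C2. Read as drawn, the step is `CCC[C@@:1]1(C)[CH2:7][C:2](=O)[O:6]1>>CCC[C:1](C)=[CH2:7].O=[C:2]=[O:6]`. The step drawn here, read from left to right, is a loss of carbon dioxide from a beta-lactone ([2+2] cycloreversion to an alkene). The bonds C7-C2 and C1-O6 break, and C7-C1 and O6-C2 each rise to a double bond.

The forecaster reasoned that the C1-O6 bond would stretch further than the C7-C2 bond at the transition state. It expected partial cationic character at C1, stabilized by the methyl and propyl groups. The forecaster argued that a polar transition state would rescue a step forbidden in a strict orbital sense. It also expected the barrier to reflect the need to break two sigma bonds in one event. The products should lie below the reactant in electronic energy, given the release of the ring. The forecaster judged carbon dioxide to be an exceptionally stable molecule with two strong double bonds. It thought the new double bond between C1 and C7 would add to this.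

Unless something else is named, an energy here is an electronic energy at ωB97M-V/def2-TZVP on geometries from B3LYP-D3(BJ)/def2-SVP in the gas phase, and a barrier is counted from the reactant at its lowest located minimum. For this step the calculation finds a barrier of 38.0 kcal/mol in electronic energy above the reactant at its lowest located minimum at ωB97M-V/def2-TZVP//B3LYP-D3(BJ)/def2-SVP in the gas phase. The blind forecast of 36.0 kcal/mol for the barrier in electronic energy above the reactant at its lowest located minimum at ωB97M-V/def2-TZVP//B3LYP-D3(BJ)/def2-SVP in the gas phase was 2.0 kcal/mol too low, which counts as a hit.

The other kinds of energy take the same saddle point and the same reactant. Zero-point energy is the vibrational energy that a molecule retains in its lowest vibrational state. With this term included, the climb comes to a barrier of 35.5 kcal/mol in electronic energy with zero-point energy above the reactant at its lowest located minimum at ωB97M-V/def2-TZVP//B3LYP-D3(BJ)/def2-SVP in the gas phase. Next comes a barrier of 36.0 kcal/mol in enthalpy above the reactant at its lowest located minimum at ωB97M-V/def2-TZVP//B3LYP-D3(BJ)/def2-SVP in the gas phase. Free energy is the following stage, first with harmonic vibrations at both standard states. The computed values are a barrier of 34.5 kcal/mol in free energy (harmonic, 1 atm) above the reactant at its lowest located minimum at ωB97M-V/def2-TZVP//B3LYP-D3(BJ)/def2-SVP in the gas phase and a barrier of 34.5 kcal/mol in free energy (harmonic, 1 M) above the reactant at its lowest located minimum at ωB97M-V/def2-TZVP//B3LYP-D3(BJ)/def2-SVP in the gas phase. The low modes are then treated after Grimme. That treatment yields a barrier of 34.8 kcal/mol in free energy (low modes after Grimme, 1 atm) above the reactant at its lowest located minimum at ωB97M-V/def2-TZVP//B3LYP-D3(BJ)/def2-SVP in the gas phase and a barrier of 34.8 kcal/mol in free energy (low modes after Grimme, 1 M) above the reactant at its lowest located minimum at ωB97M-V/def2-TZVP//B3LYP-D3(BJ)/def2-SVP in the gas phase.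

From which point is the climb counted? So far the zero has been the reactant at its lowest located minimum. The path also has a starting point of its own, the minimum at its reactant end. Taken from there, the climb is a barrier of 38.0 kcal/mol in electronic energy above the minimum at the reactant end of the path at ωB97M-V/def2-TZVP//B3LYP-D3(BJ)/def2-SVP in the gas phase.

What remains is where the step leads. The path ends with a reaction energy of -7.8 kcal/mol in electronic energy between the minima at the two ends of the path at ωB97M-V/def2-TZVP//B3LYP-D3(BJ)/def2-SVP in the gas phase. The geometry calculation itself supplies a reaction energy of -10.3 kcal/mol in electronic energy between the minima at the two ends of the path at B3LYP-D3(BJ)/def2-SVP in the gas phase. The two product molecules can also be parted from each other and relaxed on their own. This comparison comes to a reaction energy of -5.1 kcal/mol in electronic energy between the separate, relaxed molecules of the two sides at ωB97M-V/def2-TZVP//B3LYP-D3(BJ)/def2-SVP in the gas phase. The blind forecast of -13.0 kcal/mol for the reaction energy in electronic energy between the separate, relaxed molecules of the two sides at ωB97M-V/def2-TZVP//B3LYP-D3(BJ)/def2-SVP in the gas phase was 7.9 kcal/mol too low.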